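What does the step `CC(=O)[N-:4][N+:2](C)=[CH2:1].C[C:5]#[C:9]CO>>CC(=O)[N:4]1[N:2](C)[CH2:1][C:9](CO)=[C:5]1C` do to its labelled atoms, and what barrier does the calculation give it?

In `CC(=O)[N-:4][N+:2](C)=[CH2:1]` the methylene end C1 is double-bonded to N2. N2 carries a methyl group and the formal positive charge, and a single bond joins it to N4, which carries the acetyl group and the formal negative charge. In `C[C:5]#[C:9]CO` the triple bond C5-C9 has a methyl group on C5 and a hydroxymethyl group on C9. The step drawn here, read from left to right, is a 1,3-dipolar cycloaddition of an azomethine imine to an alkyne.

The atoms C1, N2 and N4 make up the three-atom unit of the dipole, with C1 and N4 as its two ends. C5 and C9 are the two alkyne carbons. Two bonds form, each joining one end of the unit to one alkyne carbon. C1-C9 is a new carbon-carbon bond between the methylene end and the carbon with the hydroxymethyl group. N4-C5 is a new carbon-nitrogen bond between the acetyl-bearing nitrogen and the carbon with the methyl group. C1-N2 drops to a single bond, and C9-C5 drops to a double bond. No bond is drawn as breaking, and the acetyl carbonyl and the hydroxyl group are drawn alike on both sides.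

The product `CC(=O)[N:4]1[N:2](C)[CH2:1][C:9](CO)=[C:5]1C` holds a new five-membered ring of N4, N2, C1, C9 and C5, with its one double bond between C9 and C5. Both nitrogens are now formally neutral, and C1 is a ring methylene group.

Electronic energies in the gas phase, barriers from the separated molecules; both levels on geometries from B3LYP-D3(BJ)/def2-SVP. This step's barrier is 8.5 kcal/mol at B3LYP-D3(BJ)/def2-SVP and 13.8 kcal/mol at ωB97M-V/def2-TZVP: it moves by +5.3 kcal/mol. Its class, 53 steps computed alike, has a median of +4.9 kcal/mol for that change, with eight of ten from +4.2 kcal/mol to +6.0 kcal/mol: this step lies inside that span. For a next step of this class computed alike: add the class's median to the barrier at B3LYP-D3(BJ)/def2-SVP and allow for 1.1 kcal/mol: in eight of ten or more of these steps the sum lay that near the barrier at ωB97M-V/def2-TZVP. On this step itself 8.5 kcal/mol with the median added gives 13.4 kcal/mol, 0.4 kcal/mol from the 13.8 kcal/mol at ωB97M-V/def2-TZVP: within that allowance; with nothing added the two barriers lie 5.3 kcal/mol apart; this step is one of the 53 steps counted.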